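`[H]/N=[C:9](\N)[CH:4](C(N)C=C)[NH2:8]`

Which bonds have to be made and broken at C4, C9 and H4 in `[H]/N=[C:9](\N)[CH:4](C(N)C=C)[NH2:8]>>C=CC(N)[C-:4]=[NH2+:8].[H]/N=[CH:9]\N`?

In this step a carbon-hydrogen bond forms, a carbon-carbon bond breaks, a carbon-hydrogen bond breaks and a carbon-nitrogen single bond becomes a double bond; the steps of its class, steps that start from one molecule, taken from two public data sets and computed anew, all share this pattern of bonds between the same elements. For the class it counts which bonds change and which of them share an atom, nothing else in the molecule; no member has more than 10 non-hydrogen atoms.

What is the reactant? In `[H]/N=[C:9](\N)[CH:4]([NH2:8])C(N)C=C`, C9 carries a doubly bonded nitrogen with its hydrogen and a singly bonded amino group, and its third neighbour is C4. C4 carries H4, the amino nitrogen N8 and a chain carbon, and that chain carbon bears an amino group of its own and a vinyl group.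

Which bonds change? H4 passes from C4 to C9: C9-H4 forms and C4-H4 breaks. C4-C9 breaks, so the one molecule parts into two. C4-N8 rises to a double bond.

What comes out? The fragment `[H]/N=[CH:9]\N` holds C9, which now bears the former H4 beside its two nitrogens. The fragment `C=CC(N)[C-:4]=[NH2+:8]` holds C4, which now bears no hydrogen. As drawn, C4 has a formal negative charge and N8 a formal positive charge, at the two ends of their new double bond.

What shape do the reacting atoms take at the saddle point? Three of the four named atoms form a ring there, and the other labelled atom lies outside it.

B3LYP-D3(BJ)/def2-SVP, gas phase, for energies, geometries and harmonic frequencies alike; in this class one molecule passes through the saddle point, and both barriers count from the minimum at the reactant end of the path. At absolute zero the vibrations still hold energy, the zero-point energy; its change up to the saddle point corrects the electronic barrier. -5.0 kcal/mol: that is the correction of this step, whose barrier is 72.9 kcal/mol in electronic energy and 67.9 kcal/mol with zero-point energy. Counted over 89 of the class's steps, the correction has a median of -5.0 kcal/mol; the middle four fifths reach from -5.6 kcal/mol to -4.2 kcal/mol; the step told here lies inside that range. On a further step of the class take 5.0 kcal/mol off the electronic barrier and keep a margin of 0.8 kcal/mol: that held in at least four of five counted steps. For this step the median correction gives 67.9 kcal/mol, the computed barrier 67.9 kcal/mol: a gap of 0.0 kcal/mol, inside the margin.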